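Which bonds change when this bicyclic compound loses carbon dioxide, and what margin do I keep on a further step of the same kind?

Take the step as drawn: `C[C@@]1(C2CC2)C[C@H:4]2[CH:6]=[CH:5][C@@H:1]1[C:3](=O)[O:8]2>>O=[C:3]=[O:8].C[C@@]1(C2CC2)C[CH:4]=[CH:6][CH:5]=[CH:1]1`. As drawn, from left to right, this step is a retro-Diels-Alder loss of carbon dioxide from the bicyclic adduct of a 2-pyrone and an alkene.

Begin with the neighbours of the reacting atoms. C1 carries one hydrogen and is bonded to the carbonyl carbon C3, to the alkene carbon C5 and to a ring carbon bearing a methyl group and a cyclopropyl group. C4 also carries one hydrogen, and its neighbours are the ester oxygen O8, the alkene carbon C6 and a methylene group, which links it to the carbon with the methyl and cyclopropyl groups. A double bond joins C5 and C6.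

In the step, C1-C3 breaks and C4-O8 breaks. O8-C3 rises to a double bond, and C3 leaves with O8 and its carbonyl oxygen as carbon dioxide. C1-C5 rises to a double bond, C4-C6 rises to a double bond, and C5-C6 drops to a single bond. The hydrocarbon product is a six-membered ring with two conjugated double bonds.

One level serves throughout, B3LYP-D3(BJ)/def2-SVP, and the energies are electronic; each barrier stands above the reactant at its lowest located minimum; nothing was optimised in a solvent model: the gas-phase geometries are kept, and the energy in such a model is computed on them as they are. This step's barrier is 29.1 kcal/mol in a conductor-like polarizable continuum model of acetonitrile and 29.5 kcal/mol in the SMD (solvation model based on density) continuum model of acetonitrile: a change of +0.4 kcal/mol. Across the 400 steps counted in this class, this change of model moves the barrier by +0.3 kcal/mol in the median; +0.1 kcal/mol to +0.4 kcal/mol covers eight of ten steps; this step, itself counted, lies at the upper edge of that span. When a further step of the class is taken up, its barrier in the conductor-like model of acetonitrile plus 0.3 kcal/mol stands for the one in the SMD model of acetonitrile; the margin on that is 0.2 kcal/mol, the span's greatest distance from the median; the margin speaks of the shift alone and leaves open whether either model is right; with 0.2 kcal/mol of margin on 0.3 kcal/mol, eight cases of ten share the sign of the shift, while its size runs from +0.1 kcal/mol to +0.4 kcal/mol. With this step's own numbers the rule reads 29.1 kcal/mol plus 0.3 kcal/mol, or 29.4 kcal/mol; computed in the SMD model of acetonitrile, the barrier is 29.5 kcal/mol, so that 0.1 kcal/mol lies between the two, inside the margin; with nothing added the gap would be 0.4 kcal/mol.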